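The nitrone `CC/[CH:7]=[N+:9](/C)[O-:2]` carries an ethyl group and one hydrogen on C7, and C7 is joined by a double bond to N9. N9 bears a methyl group and O2; as drawn, N9 has a formal positive charge and O2 a formal negative charge. The alkyne `FC(F)C[C:5]#[CH:6]` has a terminal carbon, C6, with one hydrogen, and an inner carbon, C5, which bears a methylene group. The two fluorine atoms stand on the carbon next to that methylene group, and no fluorine stands on C5 or C6.

The drawn reaction joins these two molecules: `CC/[CH:7]=[N+:9](/C)[O-:2].FC(F)C[C:5]#[CH:6]>>CC[C@H:7]1[N:9](C)[O:2][C:5](CC(F)F)=[CH:6]1`. The step drawn here, read from left to right, is a 1,3-dipolar cycloaddition of a nitrone to an alkyne.

Reading the labels across the arrow, C7 is bonded to C6 on the right and O2 to C5, so the ethyl group stands on a ring carbon next to N9, and the methylene group stands on the ring carbon next to O2. Two bonds form, C7-C6 and O2-C5. C7-N9 drops to a single bond. C6-C5 is drawn triple on the left and double on the right. C6 keeps its hydrogen, C7 keeps its hydrogen and ethyl group, and N9 keeps its methyl group. The product has a five-membered ring that holds a nitrogen and an oxygen side by side, and it carries no formal charges.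

All of this is read from the drawings; the energies and bond orders along the way have to come from the calculation. Unless the sentence names something else, read every energy as electronic energy at B3LYP-D3(BJ)/def2-SVP in the gas phase and every barrier as measured from the complex of the two partners. By bond order is meant the Wiberg bond order in the IAO basis, by charge the IAO charge.

The atoms to watch are C7 with C6 and O2 with C5. At 2% of the stretch of the path in which the bonds change, the electronic energy at B3LYP-D3(BJ)/def2-SVP in the gas phase is 7.6 kcal/mol above the complex of the two partners, with C7-C6 at 2.61 Å (bond order 0.06), O2-C5 at 2.56 Å (0.06). Where does the transition state lie? The transition state is reached at 38% of the stretch of the path in which the bonds change. How high does it stand? The calculation finds a barrier that comes to 16.0 kcal/mol in electronic energy above the complex of the two partners at B3LYP-D3(BJ)/def2-SVP in the gas phase, beside a barrier that comes to 18.7 kcal/mol in electronic energy above the complex of the two partners at ωB97M-V/def2-TZVP//B3LYP-D3(BJ)/def2-SVP in the gas phase. How far have the two forming bonds come there? The two forming bonds have made 31% of their change in bond order at the transition state, on average: by that measure (under 40% early, over 60% late) it is early; where it lies on the way, in per cent of the stretch, is another measure. The path has a single stage.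

C7 and C6, O2 and C5 are the atoms to look at once again, at a point near the close of the stretch. At 96% of the stretch of the path in which the bonds change, the electronic energy at B3LYP-D3(BJ)/def2-SVP in the gas phase is 29.6 kcal/mol below the complex of the two partners, with C7-C6 at 1.57 Å (bond order 0.96), O2-C5 at 1.50 Å (0.93). From the point at 96% of that stretch the energy has 11.4 kcal/mol yet to fall to the minimum at the product end of the path. The computed path closes with a reaction energy of -41.0 kcal/mol in electronic energy between the minima at the two ends of the path at B3LYP-D3(BJ)/def2-SVP in the gas phase.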